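At the reactant end of the path, before any bond has started to change, there are two molecules: a nitrone with an allyl group on its nitrogen, and an alkyne with a pyridine ring at one end. The step as drawn is `C=CC[N+:7](=[CH2:4])[O-:5].c1ccc([C:6]#[CH:9])nc1>>C=CC[N:7]1[CH2:4][C:6](c2ccccn2)=[CH:9][O:5]1`. The step drawn here, read from left to right, is a 1,3-dipolar cycloaddition of a nitrone to an alkyne.

The nitrone is built around N7. This atom carries a formal positive charge and has three neighbours: C4 through a double bond, O5 through a single bond, and the allyl group through a single bond to its methylene carbon. O5 carries the formal negative charge and has no further neighbour. C4 is a methylene end, with two hydrogens and no other group. The alkyne has its triple bond between C6 and C9. C9 is the terminal carbon and bears one hydrogen. C6 bears the pyridine ring, joined through the ring carbon next to the ring nitrogen.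

Two bonds form in this step, and each joins one molecule to the other. C4-C6 forms between the methylene end of the nitrone and the alkyne carbon that bears the pyridine ring. O5-C9 forms between the oxygen of the nitrone and the alkyne carbon that bears the hydrogen. No bond breaks as drawn. Of the bonds already present, C4-N7 drops to a single bond, and C6-C9, a triple bond in the alkyne, drops to a double bond. N7 and O5 remain joined by a bond drawn single on both sides of the arrow.

The product is one molecule with a new ring of five atoms, read around as N7, C4, C6, C9, O5 and back to N7. N7 is neutral here, with single bonds to C4, O5 and the allyl group, and O5 is neutral too, with single bonds to N7 and C9. C4 remains a methylene, now a member of the ring. The ring double bond lies between C6 and C9, with the pyridine ring on C6 and the hydrogen on C9. The double bond of the allyl group and the pyridine ring are drawn unchanged from one end of the step to the other. At the saddle point the reacting atoms form a ring of five atoms: C4, C6, C9, O5 and N7.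

A bond's progress is the share made of its change in Wiberg bond order from end to end of the path; the energies, electronic, in the gas phase, at B3LYP-D3(BJ)/def2-SVP, count from the complex of the two partners. This step's barrier is 15.0 kcal/mol and its reaction energy -43.6 kcal/mol. At the saddle point C4-C6 measures 2.20 Å (bond order 0.33) and O5-C9 measures 2.07 Å (bond order 0.35). On the mean the two forming bonds have come 32% of their way at the saddle point; the 223 steps of its class computed alike show a median of 31%, eight of ten between 28% and 33%: this step lies at the upper edge of that span, within a point of its end. These steps split at their median reaction energy, -43.3 kcal/mol: the more downhill half has its saddle points at a median of 29%, the other half at 32%: in this class the bonds have come less far at the saddle points of the more downhill steps; this step is of the more downhill half. Three classes computed alike, in the order of their median reaction energies, each with that median and with the median of how far the bonds have come at its saddle points: this step's class, 223 steps: -43.3 kcal/mol, 31%; a 1,3-dipolar cycloaddition of a sulfine (a thiocarbonyl oxide) to an alkene, 299 steps: -30.6 kcal/mol, 37%; a loss of dihydrogen from a cyclohexa-1,4-diene to an arene, 45 steps: -3.4 kcal/mol, 47%. Within 3 points of the median of this step's class: there lie eight of ten or more of its steps, and so much a next step of the class has to allow for; less far the more downhill that next step is. At the more reliable ωB97M-V/def2-TZVP the median reaction energy for the 1,3-dipolar cycloaddition of a sulfine to an alkene would be about -27 kcal/mol in place of -30.6 kcal/mol.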